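I read a drawing before a number, and the step on my page is `N#C[C@H:4]1[C:1](=O)[CH:5]=[C:6]1OC(F)(F)F>>N#C/[CH:4]=[C:6](\OC(F)(F)F)[CH:5]=[C:1]=O`. The left-hand molecule has a four-membered carbon ring with a ketone in it. C1 is the ketone carbon. C4 stands next to it and carries a cyano group and one hydrogen. C5 is the other neighbour of C1 and carries one hydrogen. C6 closes the ring between C4 and C5, is double-bonded to C5, and carries a trifluoromethoxy group through its oxygen.

Reading across the arrow, C1-C4 breaks. C1-C5 rises to a double bond. C6-C4 rises to a double bond. C5-C6 drops to a single bond. The ring is gone on the right, and C1 ends up with double bonds to both its oxygen and C5.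

The step drawn here, read from left to right, is an electrocyclic ring opening of a cyclobutenone to a vinylketene.

Four things are open at this point. How high is the climb to the saddle point? From where is that climb counted? How far does the number move when the energy comes from another method on the same structures? Where does the step end, relative to its start?

Barriers are counted from the reactant at its lowest located minimum; unless something else is named they are given in electronic energy, in the gas phase, at ωB97M-V/def2-TZVP//B3LYP-D3(BJ)/def2-SVP.

For this step, the climb comes out as a 19.4 kcal/mol barrier in electronic energy above the reactant at its lowest located minimum at ωB97M-V/def2-TZVP//B3LYP-D3(BJ)/def2-SVP in the gas phase.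

One molecule goes in and one comes out. The path also has a minimum at its reactant end, and that is a starting point of its own. That zero carries a 19.4 kcal/mol barrier in electronic energy above the minimum at the reactant end of the path at ωB97M-V/def2-TZVP//B3LYP-D3(BJ)/def2-SVP in the gas phase.

Now for the choice of method, a question for anyone quoting one figure for this step. Keeping the structures of the saddle point and of the minima on both sides as B3LYP-D3(BJ)/def2-SVP gave them, the barrier in electronic energy above the reactant at its lowest located minimum in the gas phase is 15.3 kcal/mol at B3LYP-D3(BJ)/def2-SVP, 15.9 kcal/mol at B3LYP/6-31G(d), 17.4 kcal/mol at PBE0-D3(BJ)/def2-TZVP, 20.2 kcal/mol at ωB97X-D/6-311+G(d,p) and 19.4 kcal/mol at ωB97M-V/def2-TZVP.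

Each swap can also be set against the method that built the geometries, one at a time. For the first swap, in electronic energy in the gas phase, the change from B3LYP-D3(BJ)/def2-SVP to B3LYP/6-31G(d)//B3LYP-D3(BJ)/def2-SVP moves the barrier, counted from the reactant at its lowest located minimum, by 0.6 kcal/mol, which counts as about the same. Next, in electronic energy in the gas phase, the change from B3LYP-D3(BJ)/def2-SVP to PBE0-D3(BJ)/def2-TZVP//B3LYP-D3(BJ)/def2-SVP raises the barrier, counted from the reactant at its lowest located minimum, by 2.1 kcal/mol. For the third swap, in electronic energy in the gas phase, the change from B3LYP-D3(BJ)/def2-SVP to ωB97X-D/6-311+G(d,p)//B3LYP-D3(BJ)/def2-SVP raises the barrier, counted from the reactant at its lowest located minimum, by 4.9 kcal/mol.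

Where does the step lead? The step has a -6.3 kcal/mol reaction energy in electronic energy between the minima at the two ends of the path at B3LYP-D3(BJ)/def2-SVP in the gas phase. The same step has a -2.6 kcal/mol reaction energy in electronic energy between the minima at the two ends of the path at ωB97M-V/def2-TZVP//B3LYP-D3(BJ)/def2-SVP in the gas phase.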